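How high is the barrier of this step, and how far does the number depend on the level of theory?

Let us begin with the reaction as drawn: `C=[CH:9][C:5](=O)[O:2][CH:1](O)[OH:7]>>O[CH:1]=[O:7].O=[C:5]=[O:2].C=[CH2:9]`. Look at C1. It carries two hydroxyl groups, one of them O7 with its hydrogen H7, and it is also bonded to O2. That oxygen links C1 to C5, which bears a carbonyl oxygen. C5 is bonded to C9, the inner carbon of the vinyl group.

Now compare the two sides. Three bonds must break: O7-H7, C1-O2 and C5-C9. One bond is new: C9-H7 forms. C1-O7 rises to a double bond, and C5-O2 rises to a double bond. Three molecules leave the step. At the saddle point, the reacting atoms H7, O7, C1, O2, C5 and C9 form a ring of six atoms.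

The saddle point and the minima on both sides were optimised at B3LYP-D3(BJ)/def2-SVP. Then M06-2X/def2-TZVP and ωB97M-V/def2-TZVP are single points on those structures. Two questions are open. How high is the saddle point at each level? And how far does each single point stand from the level of the geometry?

What follows is electronic energy at B3LYP-D3(BJ)/def2-SVP in the gas phase wherever nothing else is named, with each barrier counted from the minimum at the reactant end of the path. For this step, the calculation finds a barrier of 41.0 kcal/mol in electronic energy above the minimum at the reactant end of the path at B3LYP-D3(BJ)/def2-SVP in the gas phase. The first single point brings a barrier of 49.8 kcal/mol in electronic energy above the minimum at the reactant end of the path at M06-2X/def2-TZVP//B3LYP-D3(BJ)/def2-SVP in the gas phase. The second single point brings a barrier of 47.3 kcal/mol in electronic energy above the minimum at the reactant end of the path at ωB97M-V/def2-TZVP//B3LYP-D3(BJ)/def2-SVP in the gas phase.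

Now take the two ends of the path. The optimised minima yield a reaction energy in electronic energy between the minima at the two ends of the path at B3LYP-D3(BJ)/def2-SVP in the gas phase that comes to -17.0 kcal/mol. The first single point has a reaction energy in electronic energy between the minima at the two ends of the path at M06-2X/def2-TZVP//B3LYP-D3(BJ)/def2-SVP in the gas phase that comes to -13.3 kcal/mol. The second single point has a reaction energy in electronic energy between the minima at the two ends of the path at ωB97M-V/def2-TZVP//B3LYP-D3(BJ)/def2-SVP in the gas phase that comes to -16.8 kcal/mol.

That leaves the second question, taken in the same order. Going from B3LYP-D3(BJ)/def2-SVP to M06-2X/def2-TZVP//B3LYP-D3(BJ)/def2-SVP, in electronic energy in the gas phase, raises the barrier, counted from the minimum at the reactant end of the path, by 8.8 kcal/mol. One single point remains. Going from B3LYP-D3(BJ)/def2-SVP to ωB97M-V/def2-TZVP//B3LYP-D3(BJ)/def2-SVP, in electronic energy in the gas phase, raises the barrier, counted from the minimum at the reactant end of the path, by 6.3 kcal/mol.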